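Which bonds have to be made and broken in `C/[N+:8]([CH2-:7])=[CH:3]/[C:1](C)=[O:2].C[C:4]#[C:10]c1ncco1>>C[N:8]1[CH2:7][C:10](c2ncco2)=[C:4](C)[C@H:3]1[C:1](C)=[O:2]`? The step drawn here, read from left to right, is a 1,3-dipolar cycloaddition of an azomethine ylide to an alkyne. Two bonds form, C3-C4 and C7-C10, and none breaks. Look at the left-hand molecule, the ylide, and you see three heavy atoms in a row: C7, N8 and C3. What does each carry? C7 is a methylene end with a formal negative charge, joined by a single bond to N8. N8 holds the formal positive charge and a methyl group, and it is double-bonded to C3. C3 bears one hydrogen and an acetyl group, whose carbonyl carbon is C1 and whose oxygen is O2. Now the alkyne, your second partner. C4 and C10 are the two carbons of its triple bond. C4 carries a methyl group; C10 carries an oxazole ring, attached through the ring carbon that lies between the ring nitrogen and the ring oxygen. What is new in the product? A five-membered ring containing one nitrogen, N8, closes. Its carbon-carbon double bond lies between C4 and C10, where the triple bond stood, the C3-N8 double bond has become a single bond, and N8 carries no formal charge. C3 is now a stereocentre, with its hydrogen, the acetyl group, N8 and C4 around it. Both barriers are electronic energies in the gas phase, counted from the complex of the two partners, on geometries from B3LYP-D3(BJ)/def2-SVP. At B3LYP-D3(BJ)/def2-SVP this step's barrier is 13.3 kcal/mol, at ωB97M-V/def2-TZVP 13.5 kcal/mol: a move by +0.2 kcal/mol. Computed alike, 37 steps of its class show a median move of +0.9 kcal/mol; eight of ten are found in the span from -0.1 kcal/mol to +1.5 kcal/mol: this step lies inside that span. Here the allowance outweighs the class's median move, +0.9 kcal/mol; for a next step computed alike, put the ωB97M-V/def2-TZVP barrier at the B3LYP-D3(BJ)/def2-SVP barrier plus the class's median, allowance 1.0 kcal/mol: for eight of ten or more of the counted steps the allowance was enough. Before anything is added, this step's two barriers stand 0.2 kcal/mol apart; the median puts the sum at 14.2 kcal/mol, a distance of 0.7 kcal/mol: within the allowance; for this one step adding the median widens the miss. The 37 steps counted do not include this step.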